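Two bonds have to be made in `c1ccc(O[C:9]([CH:2]=[C:6]=[O:4])=[O:10])cc1.C[CH:7]=[O:5]>>C[C@@H:7]1[O:10][C:9](Oc2ccccc2)=[CH:2][C:6](=[O:4])[O:5]1`: O10-C7 and C6-O5. Around them, O10-C9 drops to a single bond, C9-C2 rises to a double bond, and C2-C6 and C7-O5 each drop to a single bond. That is the phenoxy member, where `O=C=CC(=O)Oc1ccccc1` meets `CC=O`.

Now we make one change. We take the phenoxy group off C9 and put a 3-fluorophenyl group in its place, giving `[O:4]=[C:6]=[CH:2][C:9](=[O:10])c1cccc(F)c1`, and the partner `CC=O` stays as it is. C9 forms no new bond itself; it stands next to O10, which does. What does this change do to the barrier? And what does it do to each of the two new bonds at the transition state?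

We need a common footing for the energies: unless something else is named, an energy here is an electronic energy at ωB97M-V/def2-TZVP on geometries from B3LYP-D3(BJ)/def2-SVP in the gas phase, and a barrier is counted from the separated molecules. In the calculation, going from the phenoxy member to the 3-fluorophenyl member lowers the barrier in electronic energy above the separated molecules at ωB97M-V/def2-TZVP//B3LYP-D3(BJ)/def2-SVP in the gas phase by 1.1 kcal/mol, from 3.3 kcal/mol to 2.2 kcal/mol.

Let us put the two transition states side by side. For how far a bond has come, we use one measure: by bond order is meant the Wiberg bond order in the IAO basis, at B3LYP-D3(BJ)/def2-SVP. O10 is the atom next to the change, and we take O10-C7 now. How long is it in each member? O10-C7 at the transition state of the 3-fluorophenyl member, 2.31 Å, is longer than that bond at the transition state of the phenoxy member, 2.18 Å. How far has it come? Here the share of its change in bond order that O10-C7 has made at the transition state of the 3-fluorophenyl member, 10%, is smaller than that at the transition state of the phenoxy member, 18%.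

Then we go round to C6-O5, where C6 stands two bonds from C9, through C2. At this end, C6-O5 at the transition state of the 3-fluorophenyl member, 2.09 Å, is longer than that bond at the transition state of the phenoxy member, 1.89 Å. As for its progress, the share of its change in bond order that C6-O5 has made at the transition state of the phenoxy member, 36%, is larger than that at the transition state of the 3-fluorophenyl member, 21%.

How do the two new bonds stand against each other within each member? Taking the pair in turn, C6-O5 at the transition state of the phenoxy member, 1.89 Å, is shorter than O10-C7, 2.18 Å, and C6-O5 is further along than O10-C7 at the transition state of the phenoxy member. Across the same two bonds, O10-C7 at the transition state of the 3-fluorophenyl member, 2.31 Å, is longer than C6-O5, 2.09 Å.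

Where on the path do these structures sit? The transition state is early in both members. And where does the step end? The reaction energy in electronic energy between the separate, relaxed molecules of the two sides at ωB97M-V/def2-TZVP//B3LYP-D3(BJ)/def2-SVP in the gas phase for the phenoxy member, -21.1 kcal/mol, is higher than that for the 3-fluorophenyl member, -32.9 kcal/mol.

Does the O10-C7 distance at the transition state go along with the barrier in this pair?

In this pair the lower barrier in electronic energy above the separated molecules at ωB97M-V/def2-TZVP//B3LYP-D3(BJ)/def2-SVP in the gas phase goes with the longer O10-C7 distance at the transition state.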